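Two groups stand on the reacting atoms of `C[Si](C)(C)/[CH:3]=[CH:1]/[CH:2]=[CH2:5].FC(F)[CH:4]=[O:8]>>C[Si](C)(C)[C@@H:3]1[CH:1]=[CH:2][CH2:5][C@@H:4](C(F)F)[O:8]1`: a trimethylsilyl group on C3 and a difluoromethyl group on C4. C3 is one end of the four-carbon chain and bears one hydrogen beside the silicon. The other end, C5, is a methylene end. The inner carbons C1 and C2 each carry one hydrogen, and C4 is the carbonyl carbon of the aldehyde, with O8 as its oxygen.

As drawn, from left to right, this step is a hetero-Diels-Alder reaction of a diene with a heterodienophile.

Which bonds must change? C5-C4 forms and C3-O8 forms. C4-O8 drops to a single bond, as do C1-C3 and C5-C2, while C2-C1 rises to a double bond. The product is a six-membered ring of C3, C1, C2, C5, C4 and O8, with the new double bond between C1 and C2.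

Where does the calculation place the atoms on the way there? At the saddle point the reacting atoms form a ring of six atoms, and the transition state is exo, with difluoromethyl as the reference group. This saddle point and the minima on both sides were optimised at B3LYP-D3(BJ)/def2-SVP; every other level here is a single point on those geometries.

How high is the barrier, and how much does that number depend on the level? The convention comes before any energy: the setting, unless another is named: electronic energy, B3LYP-D3(BJ)/def2-SVP, the gas phase, with a barrier measured from the separated molecules. The geometry's own level gives a barrier of 10.3 kcal/mol above the separated molecules, in electronic energy at B3LYP-D3(BJ)/def2-SVP in the gas phase.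

What do the single points give? The first of them yields a barrier of 18.9 kcal/mol above the separated molecules, in electronic energy at B3LYP/6-31G(d)//B3LYP-D3(BJ)/def2-SVP in the gas phase. The second brings a barrier of 13.3 kcal/mol above the separated molecules, in electronic energy at M06-2X/6-31G(d)//B3LYP-D3(BJ)/def2-SVP in the gas phase. The third comes to a barrier of 16.2 kcal/mol above the separated molecules, in electronic energy at M06-2X/6-311+G(d,p)//B3LYP-D3(BJ)/def2-SVP in the gas phase.

What of the energy between the two ends of the path? The geometry's own level assigns the step a -32.2 kcal/mol reaction energy between the separate, relaxed molecules of the two sides, in electronic energy at B3LYP-D3(BJ)/def2-SVP in the gas phase. The first single point has a -22.4 kcal/mol reaction energy between the separate, relaxed molecules of the two sides, in electronic energy at B3LYP/6-31G(d)//B3LYP-D3(BJ)/def2-SVP in the gas phase. The second has a -37.6 kcal/mol reaction energy between the separate, relaxed molecules of the two sides, in electronic energy at M06-2X/6-31G(d)//B3LYP-D3(BJ)/def2-SVP in the gas phase. The third has a -33.0 kcal/mol reaction energy between the separate, relaxed molecules of the two sides, in electronic energy at M06-2X/6-311+G(d,p)//B3LYP-D3(BJ)/def2-SVP in the gas phase.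

How far, then, does each barrier stand from the one at the geometry's own level? Taking the levels in the same sequence, set against B3LYP-D3(BJ)/def2-SVP, B3LYP/6-31G(d)//B3LYP-D3(BJ)/def2-SVP raises the barrier, counted from the separated molecules, by 8.6 kcal/mol; both barriers are in electronic energy in the gas phase. Next, set against B3LYP-D3(BJ)/def2-SVP, M06-2X/6-31G(d)//B3LYP-D3(BJ)/def2-SVP raises the barrier, counted from the separated molecules, by 3.0 kcal/mol; both barriers are in electronic energy in the gas phase. Last of all, set against B3LYP-D3(BJ)/def2-SVP, M06-2X/6-311+G(d,p)//B3LYP-D3(BJ)/def2-SVP raises the barrier, counted from the separated molecules, by 5.9 kcal/mol; both barriers are in electronic energy in the gas phase.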